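Read the open chain `C/[CH:4]=[C:7](N)/[C:9](N)=[CH:3]\N` from one end to the other. C4 carries a methyl group and a hydrogen. C7 and C9, the two inner carbons, each carry an amino group. C3 carries an amino group and a hydrogen. As drawn, C4 is doubly bonded to C7, C7 is singly bonded to C9, and C9 is doubly bonded to C3. The product `C[CH:4]1[C:7](N)=[C:9](N)[CH:3]1N` is a ring of four carbons.

Which bonds must change to get there? C3-C4 forms, and that new bond makes the ring. C7-C4 drops to a single bond and C9-C3 drops to a single bond, while C9-C7 rises to a double bond. Nothing breaks. The four reacting atoms themselves make up the ring of the transition state.

What would one expect from the structures alone? The forecaster reasoned that a closure with one new bond and no broken bond should be a single pericyclic motion with one transition state. It reasoned that the amino lone pairs should stabilise the open chain, and that the closed ring should lie above it in energy. The forecaster concluded that the transition state should therefore look like the product. For the height, the forecaster thought that the amino group on C3 would help the twist of the ends, but that the lost conjugation would keep the climb high.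

Two conventions are needed before the path can be followed. For the energies, the level is B3LYP-D3(BJ)/def2-SVP in the gas phase and the energies are given in electronic energy, unless something else is named; a barrier is counted from the minimum at the reactant end of the path. For the bonds, charges are IAO charges and bond orders are Wiberg bond orders in the IAO basis.

Where do the two chain ends stand in the opening part of the stretch? The distance between C3 and C4 is the thing to look at: 24% into the stretch of the path in which the bonds change, the electronic energy at B3LYP-D3(BJ)/def2-SVP in the gas phase stands at 30.8 kcal/mol above the minimum at the reactant end of the path; C3-C4 is 2.57 Å long (bond order 0.17).

Where is the top of the path? The calculation places it by the bond changes: the transition state comes at 57% of the stretch of the path in which the bonds change. On the position, the blind forecast that the transition state would be late does not hold: judged by how far the bond changes have come, the transition state is central.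

How high is that top? The calculation gives a 42.0 kcal/mol barrier in electronic energy above the minimum at the reactant end of the path at B3LYP-D3(BJ)/def2-SVP in the gas phase. On the same geometry, the second level gives a 43.9 kcal/mol barrier in electronic energy above the minimum at the reactant end of the path at ωB97M-V/def2-TZVP//B3LYP-D3(BJ)/def2-SVP in the gas phase. On the height, the blind forecast of 36.0 kcal/mol for the barrier in electronic energy above the minimum at the reactant end of the path at B3LYP-D3(BJ)/def2-SVP in the gas phase came out 6.0 kcal/mol too low.

What does the new bond look like beyond the top? Again the pair to look at is C3 and C4, now on the product side of the path: 76% into the stretch of the path in which the bonds change, the electronic energy at B3LYP-D3(BJ)/def2-SVP in the gas phase stands at 37.0 kcal/mol above the minimum at the reactant end of the path; C3-C4 is 2.03 Å long (bond order 0.71).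

Do the four bond changes come in a single sweep or in separate phases? On the course of the path, the blind forecast that the path would run in one stage holds: along the path the bonds change in one stage.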